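The bonds to be made and broken can be read off the reaction `C/[CH:6]=[N:1]\O.C[C:2](=O)[NH2:5]>>C[C:2](=O)[N:1](O)[C@@H:6](C)[NH2:5]`: N5-C6 and C2-N1 form, C2-N5 breaks, and C6-N1 drops to a single bond. In `C/[CH:6]=[N:1]\O`, N1 carries the hydroxyl group and is double-bonded to C6, which carries a methyl group. In `C[C:2]([NH2:5])=O`, C2 carries a methyl group and the carbonyl oxygen and is joined to the amino nitrogen N5. In the product `C[C:2](=O)[N:1](O)[C@@H:6](C)[NH2:5]`, N1 bears the hydroxyl group, C2 and C6, while C6 bears a methyl group, a hydrogen and N5. Each end of the former double bond has thus received one part of the amide: C6 takes N5, and N1 takes C2. At the saddle point the reacting atoms C2, N5, C6 and N1 form a ring of four atoms. This saddle point and the minima on both sides were optimised at B3LYP-D3(BJ)/def2-SVP in the gas phase, and every other level is a single point on those geometries.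

Two questions are open. How high does this saddle point stand above the separated molecules? And by how much does that height differ from one level to another? Barriers are counted from the separated molecules; unless something else is named they are given in electronic energy, in the gas phase, at B3LYP-D3(BJ)/def2-SVP. The first comparison concerns the dispersion term. The calculation finds that at B3LYP-D3(BJ)/def2-SVP, in electronic energy, the D3(BJ) dispersion term lowers the barrier, counted from the separated molecules, by 6.0 kcal/mol. One further single point remains. According to the calculation, in electronic energy in the gas phase, the change from B3LYP-D3(BJ)/def2-SVP to M06-2X/def2-TZVP//B3LYP-D3(BJ)/def2-SVP raises the barrier, counted from the separated molecules, by 3.9 kcal/mol. With the shifts stated, the barriers themselves come next. In the calculation, on the geometries optimised at B3LYP-D3(BJ)/def2-SVP, the saddle point's and those of the minima on both sides, the barrier in electronic energy above the separated molecules in the gas phase comes to 43.3 kcal/mol at B3LYP-D3(BJ)/def2-SVP, 49.3 kcal/mol at B3LYP/def2-SVP and 47.2 kcal/mol at M06-2X/def2-TZVP.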